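Look first at what stands on the reacting atoms. In the first reactant, `Fc1ccc([C:3]#[N+:2][CH2-:7])cc1`, C3 carries a fluorophenyl ring and is triply bonded to N2, which bears a formal positive charge. N2 is joined to C7, a methylene end with a formal negative charge. The second reactant is a terminal alkyne, here `CCOC[C:8]#[CH:6]`: C6 carries a hydrogen, and C8 carries a methylene group. Whatever varies in this series stands on that methylene, one atom away from C8.

The ethoxy member shows the whole change as drawn: `Fc1ccc([C:3]#[N+:2][CH2-:7])cc1.CCOC[C:8]#[CH:6]>>CCOC[C:8]1=[CH:6][C:3](c2ccc(F)cc2)=[N:2][CH2:7]1`. Two bonds form, C3-C6 and C7-C8. C6 and C8, triply bonded in the alkyne, are joined by a double bond in the product, and N2-C3 likewise drops from a triple to a double bond. The first reactant is the same in all five members, and the product is in each case a five-membered ring with one nitrogen atom.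

What, then, differs from member to member? Only the group on that methylene. Three alkynes put an oxygen there: the ethoxy member above, the methoxycarbonyloxy member, `C#CCOC(=O)OC`, whose oxygen bears a carbonyl carbon, and the trifluoromethoxy member, `C#CCOC(F)(F)F`, whose oxygen bears a carbon with three fluorines. Two alkynes put a carbon there: the oxazol-2-yl member, `C#CCc1ncco1`, joined through a ring carbon, and the difluoromethyl member, `C#CCC(F)F`, joined through a carbon with two fluorines.

What would one expect of the barriers from these drawings alone? The forecaster reasoned that the barrier would depend chiefly on how low the alkyne's empty orbital lay, and that the varied group would act almost purely through induction. It expected the trifluoromethoxy group to pull hardest and give the lowest barrier. The methoxycarbonyloxy group should come second, with its acylated oxygen. The difluoromethyl group was expected third, pulling through carbon with only two fluorines. The oxazol-2-yl group should stand fourth, with a weak pull through its saturated link. The ethoxy group was expected to leave the empty orbital highest and to give the highest barrier.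

Read every energy as electronic energy at ωB97M-V/def2-TZVP on geometries from B3LYP-D3(BJ)/def2-SVP in the gas phase unless the sentence names something else, and every barrier as measured from the separated molecules.

The blind forecast that the barriers would rise in the order the trifluoromethoxy member, the methoxycarbonyloxy member, the difluoromethyl member, the oxazol-2-yl member and the ethoxy member holds as far as the calculation tells them apart: in rising order of the barrier in electronic energy above the separated molecules at ωB97M-V/def2-TZVP//B3LYP-D3(BJ)/def2-SVP in the gas phase: the trifluoromethoxy member, 5.8 kcal/mol, and the methoxycarbonyloxy member, 6.2 kcal/mol, about the same; the ethoxy member, 7.4 kcal/mol, and the oxazol-2-yl member, 7.9 kcal/mol, and the difluoromethyl member, 8.2 kcal/mol, about the same. The calculation gives the spread in one figure, a range of 2.4 kcal/mol between the lowest and the highest value of the barrier in electronic energy above the separated molecules at ωB97M-V/def2-TZVP//B3LYP-D3(BJ)/def2-SVP in the gas phase in the series.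

Then the step as a whole, from the reactants to the ring. In rising order of the reaction energy in electronic energy between the separate, relaxed molecules of the two sides at ωB97M-V/def2-TZVP//B3LYP-D3(BJ)/def2-SVP in the gas phase: the methoxycarbonyloxy member, -98.9 kcal/mol, and the trifluoromethoxy member, -98.9 kcal/mol, about the same; the ethoxy member, -97.8 kcal/mol, and the oxazol-2-yl member, -97.6 kcal/mol, and the difluoromethyl member, -97.0 kcal/mol, about the same. Does the reaction energy go along with the barrier here?

Among the five members, in every pair that differs in both, the lower barrier in electronic energy above the separated molecules at ωB97M-V/def2-TZVP//B3LYP-D3(BJ)/def2-SVP in the gas phase goes with the lower reaction energy between the separate, relaxed molecules of the two sides.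

Bond orders are Wiberg bond orders in the IAO basis, at B3LYP-D3(BJ)/def2-SVP. How far have the two new bonds come at the saddle point? In the calculation, the transition state is early in all five members. Member by member, C3-C6 and C7-C8 are about equally far along at the transition state of the ethoxy member, and at the transition state of the oxazol-2-yl member, C7-C8 and C3-C6 are about equally far along. The third member in this account gives a like statement: at the transition state of the difluoromethyl member, C7-C8 and C3-C6 are about equally far along. For the group with the carbonyl carbon, C3-C6 has covered 19% of the way to its product bond order at the transition state of the methoxycarbonyloxy member, and C7-C8 has covered 17% of the way to its product bond order. The group with three fluorines remains: C3-C6 has covered 19% of the way to its product bond order at the transition state of the trifluoromethoxy member, and C7-C8 has covered 16% of the way to its product bond order.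

How far apart do the reacting carbons stand at that point? Take a member with oxygen on the methylene: C7-C8 at the transition state of the ethoxy member, 2.55 Å, is longer than C3-C6, 2.44 Å. Among those with carbon there, C3-C6 at the transition state of the oxazol-2-yl member, 2.46 Å, and C7-C8, 2.49 Å, are about the same, and C7-C8 at the transition state of the difluoromethyl member, 2.51 Å, is longer than C3-C6, 2.45 Å. Back with oxygen, the optimised structures have it that C7-C8 at the transition state of the methoxycarbonyloxy member, 2.59 Å, is longer than C3-C6, 2.42 Å, and C7-C8 at the transition state of the trifluoromethoxy member, 2.62 Å, is longer than C3-C6, 2.41 Å. Does the C7-C8 distance at the transition state go along with the barrier?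

Among the five members, in every pair that differs in both, the lower barrier in electronic energy above the separated molecules at ωB97M-V/def2-TZVP//B3LYP-D3(BJ)/def2-SVP in the gas phase goes with the longer C7-C8 distance at the transition state.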